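The bonds to make in `C1[CH:5]=[CH:3][CH:7]=[CH:6]1.CCC(=O)[C:4]#[C:1]CC>>CCC(=O)[C:4]1=[C:1](CC)[C@H:5]2C[C@@H:6]1[CH:7]=[CH:3]2` are C5-C1 and C6-C4. The step drawn here, read from left to right, is a Diels-Alder reaction with an alkyne as the dienophile. Turning an acyl group about its bond to the alkyne carbon can give more than one saddle point, and only one of them is given here, so its barrier is not shown to be the lowest; in a check of twelve reactions of ester and ketone alkynes (b3lyp-d3bj with def2-svp, three starts each, one group turned) two or three were found, the next about as high as the lowest on ten.

What are the two molecules? The diene `[CH:3]1=[CH:5]C[CH:6]=[CH:7]1` is cyclopentadiene, a five-membered ring with the double bonds C5-C3 and C7-C6, the single bond C3-C7 between them, and one methylene group linking C5 and C6. The alkyne `CC[C:1]#[C:4]C(=O)CC` has its triple bond between C1 and C4.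

What sits at the reacting atoms? C5 and C6, the ends of the diene, each bear one hydrogen. C4 bears a propanoyl group, whose carbonyl carbon is bonded directly to it, and C1 bears an ethyl group.

Which other bonds change? C5-C3 drops to a single bond, and C7-C6 drops to a single bond. C3-C7 rises to a double bond. C1-C4 drops to a double bond.

What is new in the product `CCC(=O)[C:4]1=[C:1](CC)[C@@H:5]2[CH:3]=[CH:7][C@H:6]1C2`? It holds a new six-membered ring, in which C5 and C6 are the bridgeheads of the methylene bridge.

Both barriers start from the separated molecules; B3LYP-D3(BJ)/def2-SVP, gas phase, is the level of geometries, harmonic frequencies and energies alike; in this class two molecules meet at the saddle point. A barrier with zero-point energy is the electronic barrier plus the change in the energy that vibrations retain at absolute zero. The electronic barrier of this step, 12.3 kcal/mol, becomes 13.8 kcal/mol with zero-point energy: the correction amounts to +1.5 kcal/mol. 377 steps counted for the class: a median correction of +1.1 kcal/mol, four in five between +0.8 kcal/mol and +1.5 kcal/mol; this step's correction lies at the upper end of that range. With 1.1 kcal/mol added, the electronic barrier met the barrier with zero-point energy within 0.4 kcal/mol in at least four of five counted steps; the same serves for a further step of the class. Checked on this step itself: 13.4 kcal/mol from the rule, 13.8 kcal/mol from the calculation, a distance of 0.4 kcal/mol, inside the margin.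

How often such an estimate holds was counted on some computed cases of the class; for further cases it may hold less often.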